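`[Au+:2]<-1(<-[C:5](c2c([NH2:6])c(nc(c2)C)C(=[O:3])Nc2nc(C)ccc2)#[C:4]1C)<-[P:1](c1ccccc1)(c1ccccc1)c1ccccc1>>[Au:2]([C:5]1c2cc(nc(C(Nc3cccc(C)n3)=[O:3])c2[NH2+:6][C:4]=1C)C)<-[P:1](c1ccccc1)(c1ccccc1)c1ccccc1`

You asked what this gold cation does, and the answer starts at the far end of the drawing. There sits a six-membered pyridine ring with a methyl group, and the ring carbon beside its nitrogen carries an amide nitrogen. The carbonyl carbon of that amide, holding O3, sits on a second pyridine ring, which carries a methyl group of its own. The neighbouring ring carbon bears the amino nitrogen N6 with its H6, and the carbon after that bears C5. A triple bond joins C5 to C4, C4 carries a methyl group, and Au2 holds C5 and C4 side-on. The energies and structures were obtained with OrbMol v2 (a neural network potential). At the start Au2 bears triphenylphosphine. What happens here is the attack of an ortho heteroatom on an aryl alkyne bound to gold. In the drawing C4-N6 forms, and Au2-C4 breaks. The drawn end has a five-membered ring of N6, C4, C5 and the pyridine carbons bearing N6 and C5, with Au2 on C5. The complex is a singly charged cation, taken without a counterion.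

How far apart are the new partners along the way? At the saddle point C4-N6 is 2.32 Å, in the second minimum 1.51 Å. When does the metal let go of C4? Au2-C4 is 2.72 Å at the saddle, against 2.30 Å in the first minimum and 3.06 Å in the second minimum. What does Au2 do on C5? Au2-C5 runs from 2.29 Å through 2.11 Å in the transition structure to 2.07 Å. At the saddle point the angle Au2-C5-C4 comes to 105°; it is 75° in the first minimum and 127° in the second minimum. What becomes of the triple bond? At the transition state C5-C4 comes to 1.26 Å; it is 1.22 Å in the first minimum and 1.34 Å in the second minimum. And the far side of the metal? In the first minimum Au2-P1 is 2.30 Å, at the transition state 2.30 Å, in the second minimum 2.32 Å. The angle P1-Au2-C5 goes from 177° at the saddle to 179° in the second minimum. What happens between H6 and O3? H6···O3 is 1.9 Å in the first minimum, 1.9 Å at the transition state and 2.4 Å in the second minimum.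

Now the energies. OrbMol v2 imitates ωB97M-V/def2-TZVPD, and a small network trained at that level on like steps corrected its electronic energies. Zero-point energy is left out of the electronic energies. Barriers are counted from the starting form, as gas-phase electronic energy. On the way to the ring, the path crosses a saddle point 11.7 kcal/mol above the start. One starting conformer underlies the barrier. The second minimum sits 14.4 kcal/mol below the first.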